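What sits on the reacting atoms? The drawing settles that much: `Fc1c(N(C(c2c3c(cccc3)n(C(=O)C)c2)=O)C[CH:6]=[CH2:2])[c:3]c(C(O)=O)cc1>>c1([c:3]2[C@H:6]([CH2:2])CN(C(c3cn(C(=O)C)c4ccccc34)=O)c2c(F)cc1)C(=O)O`. C3 is a ring carbon with no substituent, and its two ring neighbours are the carbon bearing the carboxylic acid group and the carbon bearing the nitrogen. Beside that nitrogen-bearing carbon stands the carbon with the fluorine. The nitrogen also carries the acetylated indole through a carbonyl group, and a methylene links it to C6. C6 is joined by a double bond to the terminal carbon C2.

Which bonds have to change? C6-C3 forms, and C2-C6 becomes single. The drawing shows an attack of an aryl radical on an allyl group that closes a five-membered ring.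

What would one expect from these structures? The forecaster reasoned that a poorly stabilised aryl radical would add readily to the alkene, and that trading the pi bond for a new carbon-carbon bond would release a good deal of energy. The transition state should therefore come early, with the forming bond long. The forecaster expected the short tether to force an awkward angle of approach. Loss of rotational freedom in the allyl chain should add a little to the free energy barrier.

What has to be known now is a distance: how far apart do C6 and C3 stand at the saddle point? The computed structure has a C6-C3 length of 2.32 Å at the transition state. The guess of 2.30 Å for C6-C3 turned out 0.02 Å too short. And what of the alkene bond? In the calculation it appears as C2-C6 at 1.33 Å in the path's first minimum, C2-C6 at 1.34 Å in the transition structure and C2-C6 at 1.49 Å at the path's end. The new bond in the product stands as C6-C3 at 1.53 Å at the product end.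

How high is the climb? For the energies, the zero is the minimum on the reactant side, in gas-phase free energy (low modes after Grimme, at 298 K and 1 atm). The structures and energies were obtained with a neural network potential named OrbMol v2. The calculation finds a barrier of 1.8 kcal/mol. The blind guess of 6.5 kcal/mol for the barrier was 4.7 kcal/mol too high. And the energy balance of the step? Computed, it comes to a -31.2 kcal/mol reaction energy, between the two end minima. The barrier rests on one initial conformer. The potential imitates ωB97M-V/def2-TZVPD.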